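`CO[B:7](OC)[CH2:2]/[CH:8]=[CH:4]\C.FC(F)(F)[CH:6]=[O:9]`

Notes to self on one saddle point. In the boron partner, B7 carries two methoxy groups and sits on C2, a methylene end; C2 is bonded to C8, C8 is double-bonded to C4, and C4 carries a methyl group. In the other partner, C6 carries a trifluoromethyl group and is double-bonded to O9. The step as drawn: `CO[B:7](OC)[CH2:2]/[CH:8]=[CH:4]\C.FC(F)(F)[CH:6]=[O:9]>>CO[B:7](OC)[O:9][C@H:6](C(F)(F)F)[C@H:4](C)[CH:8]=[CH2:2]`. As drawn, from left to right, this step is an allylboration of an aldehyde.

Reading the two sides against each other: C4-C6 and B7-O9 form, and C2-B7 breaks. C8-C2 rises to a double bond, while C4-C8 and O9-C6 each drop to a single bond. The reacting atoms make a ring of six atoms at the saddle point, a boat.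

How high is the barrier of this saddle point? What becomes of that number when the kind of energy changes, when the level changes, when a solvent model comes in? Barriers are counted from the separated molecules; unless something else is named they are given in electronic energy, in the gas phase, at ωB97M-V/def2-TZVP//B3LYP-D3(BJ)/def2-SVP. The calculation gives the step a barrier in electronic energy above the separated molecules at ωB97M-V/def2-TZVP//B3LYP-D3(BJ)/def2-SVP in the gas phase that comes to 13.6 kcal/mol.

Now the kinds of energy, one at a time. Zero-point energy brings a barrier in electronic energy with zero-point energy above the separated molecules at ωB97M-V/def2-TZVP//B3LYP-D3(BJ)/def2-SVP in the gas phase that comes to 15.1 kcal/mol. The enthalpy of activation is the enthalpy of the saddle point minus that of the separated molecules, with vibrational and thermal terms on top of the electronic energy. For this step that means a barrier in enthalpy above the separated molecules at ωB97M-V/def2-TZVP//B3LYP-D3(BJ)/def2-SVP in the gas phase that comes to 13.9 kcal/mol. Free energy opens with a barrier in free energy (harmonic, 1 atm) above the separated molecules at ωB97M-V/def2-TZVP//B3LYP-D3(BJ)/def2-SVP in the gas phase that comes to 31.0 kcal/mol. Changing the standard state leads to a barrier in free energy (harmonic, 1 M) above the separated molecules at ωB97M-V/def2-TZVP//B3LYP-D3(BJ)/def2-SVP in the gas phase that comes to 29.1 kcal/mol. The treatment of low modes brings a barrier in free energy (low modes after Grimme, 1 atm) above the separated molecules at ωB97M-V/def2-TZVP//B3LYP-D3(BJ)/def2-SVP in the gas phase that comes to 30.4 kcal/mol. That treatment with the other standard state leaves the step with a barrier in free energy (low modes after Grimme, 1 M) above the separated molecules at ωB97M-V/def2-TZVP//B3LYP-D3(BJ)/def2-SVP in the gas phase that comes to 28.5 kcal/mol.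

Next the level, with the geometries kept. On the geometries optimised at B3LYP-D3(BJ)/def2-SVP, the saddle point's and those of the minima on both sides, the barrier in electronic energy above the separated molecules in the gas phase comes to 5.5 kcal/mol at B3LYP-D3(BJ)/def2-SVP, 10.7 kcal/mol at M06-2X/6-311+G(d,p), 6.0 kcal/mol at M06-2X/6-31G(d), 10.0 kcal/mol at ωB97X-D/def2-SVP and 13.6 kcal/mol at ωB97M-V/def2-TZVP. Now each against the geometry's own level. Set against B3LYP-D3(BJ)/def2-SVP, M06-2X/6-311+G(d,p)//B3LYP-D3(BJ)/def2-SVP raises the barrier, counted from the separated molecules, by 5.2 kcal/mol, both in electronic energy in the gas phase. Then, set against B3LYP-D3(BJ)/def2-SVP, M06-2X/6-31G(d)//B3LYP-D3(BJ)/def2-SVP moves the barrier, counted from the separated molecules, by 0.5 kcal/mol, which counts as about the same, both in electronic energy in the gas phase. Last, set against B3LYP-D3(BJ)/def2-SVP, ωB97X-D/def2-SVP//B3LYP-D3(BJ)/def2-SVP raises the barrier, counted from the separated molecules, by 4.5 kcal/mol, both in electronic energy in the gas phase.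

Solvent comes at the end. For one solvent, going from the gas phase to a conductor-like polarizable continuum model of acetonitrile at B3LYP-D3(BJ)/def2-SVP, in electronic energy, moves the barrier, counted from the separated molecules, by 0.5 kcal/mol, which counts as about the same, and going from the gas phase to the SMD (solvation model based on density) continuum model of acetonitrile at B3LYP-D3(BJ)/def2-SVP, in electronic energy, moves the barrier, counted from the separated molecules, by 0.6 kcal/mol, which counts as about the same. For the other, going from the gas phase to a conductor-like polarizable continuum model of toluene at B3LYP-D3(BJ)/def2-SVP, in electronic energy, moves the barrier, counted from the separated molecules, by 0.4 kcal/mol, which counts as about the same, and going from the gas phase to the SMD (solvation model based on density) continuum model of toluene at B3LYP-D3(BJ)/def2-SVP, in electronic energy, moves the barrier, counted from the separated molecules, by 0.8 kcal/mol, which counts as about the same.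

Where does the step lead? The path shows a reaction energy of -40.2 kcal/mol in electronic energy between the minima at the two ends of the path at B3LYP-D3(BJ)/def2-SVP in the gas phase. The step has a reaction energy of -41.3 kcal/mol in electronic energy between the minima at the two ends of the path at ωB97M-V/def2-TZVP//B3LYP-D3(BJ)/def2-SVP in the gas phase.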